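Start with the groups on the reacting atoms in `CC(=O)[CH:8]=[N+:3]=[N-:2].C/[CH:1]=[N:6]/C>>CC(=O)[C@H:8]1[N:3]=[N:2][N:6](C)[C@H:1]1C`. The step drawn here, read from left to right, is a 1,3-dipolar cycloaddition of a diazo compound to an imine. What sits on C8? In `CC(=O)[CH:8]=[N+:3]=[N-:2]` it carries an acetyl group and one hydrogen, and it is the carbon end of the diazo unit: C8 is doubly bonded to N3, which bears the formal plus charge, and N3 is doubly bonded to the terminal N2, which bears the formal minus charge. And the imine, `C/[CH:1]=[N:6]/C`? Its C1 carries a methyl group and one hydrogen and is doubly bonded to N6, which carries a methyl group of its own. Which bonds change, then? C8-C1 forms between the two carbons, and N2-N6 forms between the terminal nitrogen of the diazo unit and the imine nitrogen. You also see C8-N3 drop to a single bond, and C1-N6 drop to a single bond. What is new in `CC(=O)[C@H:8]1[N:3]=[N:2][N:6](C)[C@H:1]1C`? A five-membered ring of C8, N3, N2, N6 and C1, with no formal charge left on N3 or N2. In that ring C8 bears the acetyl group, C1 and N6 each bear a methyl group, and C8 and C1 are stereocentres as drawn. Both barriers count from the separated molecules, at B3LYP-D3(BJ)/def2-SVP, with geometries and harmonic frequencies of that level, as ideal gases at 298.15 K and 1 atm each; in this class two molecules meet at the saddle point. The Gibbs free energy of activation is the electronic barrier plus the changes in zero-point energy and thermal enthalpy, plus the entropy term, which is minus the temperature times the change in entropy. This step has an electronic barrier of 21.8 kcal/mol; in free energy it stands at 36.3 kcal/mol: a correction of +14.5 kcal/mol. Taken alone the entropy term amounts to +13.8 kcal/mol; joining two freely moving molecules into one unit at the saddle point trades translation and rotation for vibration. In the 67 steps counted for this class the median correction is +14.7 kcal/mol, four in five from +13.8 kcal/mol to +15.9 kcal/mol; this step's correction lies inside that range. A margin of 1.2 kcal/mol around the electronic barrier plus 14.7 kcal/mol took in at least four in five of these steps: keep it for a further step. On this step the rule predicts 36.5 kcal/mol, the calculation finds 36.3 kcal/mol, 0.2 kcal/mol away, inside the margin.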